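Which bonds have to be made and which have to be broken in `F[B-:8](F)([CH2:3][CH:7]=[CH2:2])[N+:5](Cc1ccncc1)=[CH2:4]>>F[B:8](F)[N:5](Cc1ccncc1)[CH2:4][CH2:2][CH:7]=[CH2:3]`? C2-C4 has to form, and C3-B8 has to break. As drawn, from left to right, this step is a transfer of the allyl group from boron to the imine carbon within the adduct of an allylborane with an imine, over a ring of six, giving an aminoborane.

Look at the left side: what do you have there? You have one molecule, in which B8 carries a formal negative charge and N5 a formal positive charge, with a single bond between those two atoms. B8 bears the allyl chain through C3. C3 is the methylene carbon on boron, C7 is the next carbon along, and C2 is the terminal methylene carbon at the other end of the chain. C2-C7 is the double bond of that chain. The imine unit is N5-C4, a double bond with C4 as a methylene carbon.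

And the right side? You again have one molecule, now with no formal charge on B8 or on N5. Which carbon has reached C4? It is C2, the chain end remote from boron, and the six ring atoms, in order, are B8, C3, C7, C2, C4 and N5. C2-C7 drops to a single bond, and C7-C3 rises to a double bond. C3 is now the terminal methylene carbon of the alkene, with its bond to boron gone. N5-C4 drops to a single bond.

What else sits at the reacting atoms? You find two fluorine atoms on B8 and, on N5, a methylene link to a pyridine ring, attached para to the ring nitrogen.

Everything here is at B3LYP-D3(BJ)/def2-SVP in the gas phase, the geometries and harmonic frequencies too; the class is one in which one molecule becomes another; both reaction energies are differences between the reactant and the product, each at its lowest located minimum, product side less reactant side; ideal gases, 1 atm for each species, 298.15 K: so the free energies are defined; the entropy term is the step's change of entropy times minus the temperature, and entropy that is lost gives that term a plus sign. This step's reaction energy: -25.5 kcal/mol in electronic energy, -24.6 kcal/mol in free energy; the correction is +0.9 kcal/mol. The correction splits into +1.7 kcal/mol from zero-point energy and thermal enthalpy and -0.8 kcal/mol from the entropy term. Whatever the class, over 17,607 computed steps in which one molecule becomes another, the largest with 26 non-hydrogen atoms, the correction has a median of +0.1 kcal/mol, and four in five lie between -1.6 kcal/mol and +3.1 kcal/mol; so the rule by the count of molecules reads, for a step of no known class: its electronic reaction energy unchanged, with 3.0 kcal/mol as the margin. Among 192 counted steps of this class the median correction is +1.5 kcal/mol; +0.5 kcal/mol to +2.6 kcal/mol holds four in five; this step lies inside that range. Knowing the class sharpens the estimate: add 1.5 kcal/mol to the electronic reaction energy of a further step to reach the one in free energy, margin 1.1 kcal/mol, and at least four in five of the counted corrections lie that near the median; it is the correction's spread that the margin measures: how accurate the reaction energy is at this level is another matter; a class whose margin is over half of its median (1.1 kcal/mol on 1.5 kcal/mol) settles the correction's sign in four cases of five and leaves its size between +0.5 kcal/mol and +2.6 kcal/mol: the sign carries over, the amount does not. On this step the rule by the count of molecules adds nothing: -25.5 kcal/mol against -24.6 kcal/mol computed, 0.9 kcal/mol apart, inside the count's margin of 3.0 kcal/mol. With the class known, -25.5 kcal/mol plus 1.5 kcal/mol comes to -24.0 kcal/mol, which leaves 0.6 kcal/mol to the computed -24.6 kcal/mol, inside the class's margin of 1.1 kcal/mol; on this step the class's rule is the closer of the two.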